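The question is which bonds change in `C[O:7][CH:3](N)/[C:4](N)=[N:1]/O>>C[O:7][C:4]1(N)[N:1](O)[CH:3]1N`, and how far the barrier of this step is corrected. The bonds change in a ring of four reacting atoms at the saddle point: C3, N1, C4 and O7. In this step, as in every member of its class, a carbon-nitrogen bond forms, a carbon-oxygen bond forms, a carbon-oxygen bond breaks and a carbon-nitrogen double bond becomes a single bond; the members are steps that start from one molecule, all from a public data set and recomputed here. In the steps of one class the same bonds change and the same ones share an atom; the members have at most 9 non-hydrogen atoms. The reactant is an open chain with no ring in it. C3 bears a hydrogen, an amino group and O7, the oxygen of a methoxy group. C4 is bonded to C3, bears a second amino group and is joined to N1 by a double bond, the only multiple bond of the reactant. N1 bears a hydroxyl group. Both structures are neutral as drawn, with no formal charge on any atom. Between the labelled atoms, C3-O7 breaks and C4-O7 forms, and the methoxy group ends on C4. C3-N1 forms as well, and C4-N1 drops to a single bond. The product is a three-membered ring of C3, C4 and N1, with no multiple bond left. In it C4 bears O7 and an amino group, C3 bears a hydrogen and an amino group, and N1 bears a hydroxyl group. The two barriers are taken from the minimum at the reactant end of the path; one level serves throughout, B3LYP-D3(BJ)/def2-SVP in the gas phase, for geometries and harmonic frequencies too; in this class one molecule passes through the saddle point. Zero-point energy is what a molecule's vibrations keep at absolute zero; a barrier takes in its change from starting point to saddle point. This step's barrier is 59.8 kcal/mol in electronic energy and 57.2 kcal/mol with zero-point energy: a correction of -2.6 kcal/mol. 64 steps counted for the class: a median correction of -2.2 kcal/mol, four in five between -3.2 kcal/mol and -1.3 kcal/mol; this step's correction lies inside that range. An estimate for a further step of the class: its electronic barrier with 2.2 kcal/mol taken off, give or take 1.0 kcal/mol; at least four counted steps in five bear that out. For this step the median correction gives 57.6 kcal/mol, the computed barrier 57.2 kcal/mol: a gap of 0.4 kcal/mol, inside the margin.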